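The phenyl group and the trifluoromethyl group sit on the two inner carbons of the reacting chain in `[CH2:7]=[C:3](/[C:6](=[CH:4]\[CH3:5])C(F)(F)F)c1ccccc1`: the phenyl group on C3 and the trifluoromethyl group on C6. The chain runs through C7, C3, C6, C4 and C5 and carries no further substituent apart from hydrogen. C7 is a methylene end, doubly bonded to C3. A single bond joins C3 to C6, and C6 is doubly bonded to C4, so the reactant is a diene with its two double bonds linked through C3 and C6. C4 bears one hydrogen and the methyl carbon C5, and H5 is one of the three hydrogens of that methyl group. As drawn, C5 stands on the same side of the double bond at C6 as C3 does, and the trifluoromethyl group stands on the opposite side. The two atoms that exchange H5 are the two ends of this five-carbon chain. In one step, the H5-C7 bond forms and the H5-C5 bond breaks, while C5-C4 and C6-C3 each rise to a double bond and C4-C6 and C3-C7 each drop to a single bond. The product, `[CH2:5]=[CH:4]/[C:6](=[C:3](\[CH3:7])c1ccccc1)C(F)(F)F`, is an isomer of the reactant and again a diene. Its C6 keeps the trifluoromethyl group and now carries C4 and C5 as a vinyl group, with C5 as a methylene end bearing two hydrogens. Its C3 keeps the phenyl group and now carries C7 as a methyl group that includes H5. The trifluoromethyl and phenyl groups stand on the same side of the central double bond of the product, and the methyl and vinyl groups share the other side. 49 reactions that we have computed ourselves make up a card of this reaction's class: each, as drawn, a [1,5]-sigmatropic hydrogen shift, each with a path that joins its two ends; all of them are computed here along the path that forms the new stereogenic double bond in the (Z) form, and start from an open-chain cis-diene or an open-chain heptatriene with a group at position 2, 3 or 4. Energies are electronic energies at ωB97M-V/def2-TZVP//B3LYP-D3(BJ)/def2-SVP in the gas phase; a barrier counts from the minimum at the reactant end of the path. The card's median barrier is 37.9 kcal/mol, and eight of ten of its barriers lie between 37.1 kcal/mol and 38.8 kcal/mol. With each member left out in turn, the median of the others misses its barrier by 0.6 kcal/mol on the mean and comes within two kcal/mol for 94% of them. Left out in its turn, this reaction is given 37.9 kcal/mol. The calculation gives a barrier of 40.3 kcal/mol. This barrier lies over the upper end of the span in which eight of ten of the card's barriers lie. The estimate came out 2.4 kcal/mol too low, a miss larger than the card's mean error of 0.6 kcal/mol. At the saddle point, for H5-C7 the card's middle eight tenths run from 1.43 Å to 1.47 Å, the card's estimate is 1.46 Å, the calculated length 1.42 Å; for H5-C5 the card's middle eight tenths run from 1.42 Å to 1.45 Å, the card's estimate is 1.43 Å, the calculated length 1.43 Å. Judged by how far the bond changes have come, the transition state is central.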